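`F[C:7]F.C[SiH3:5]`

How high is the barrier of this step, and what does that number depend on?

Start with the drawing. C7 carries two fluorine atoms and no hydrogen. Si5 carries a methyl group and three hydrogens, one of them named H5. The reaction as drawn is `F[C:7]F.C[SiH3:5]>>C[SiH2:5][CH:7](F)F`. As drawn, from left to right, this step is an insertion of a singlet carbene into the Si-H bond of a hydrosilane. On the product side C7 holds both fluorines, the former H5 and Si5, and the methyl group stays on Si5. So C7-Si5 forms, C7-H5 forms and Si5-H5 breaks.

Before any number, here is what a forecaster expected from the structures alone. The forecaster reasoned that the fluorine lone pairs would feed the empty p orbital on C7. It thought this would make the carbene stable and a poor electrophile. The forecaster argued that the polarised Si5-H5 bond should be a good hydride donor. It expected the methyl group on Si5 to help. The forecaster expected a barrier clearly above zero. It reasoned that a weak Si5-H5 bond would be traded for a strong C7-H5 bond and a new C7-Si5 bond. It expected the step to be exothermic.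

Now for the calculation, and first for its convention: unless something else is named, an energy here is an electronic energy at ωB97M-V/def2-TZVP on geometries from B3LYP-D3(BJ)/def2-SVP in the gas phase, and a barrier is counted from the separated molecules. In that count the step has a barrier in electronic energy above the separated molecules at ωB97M-V/def2-TZVP//B3LYP-D3(BJ)/def2-SVP in the gas phase that comes to 12.0 kcal/mol. As to the height of the barrier, the blind forecast of 13.0 kcal/mol for the barrier in electronic energy above the separated molecules at ωB97M-V/def2-TZVP//B3LYP-D3(BJ)/def2-SVP in the gas phase came out 1.0 kcal/mol too high, which counts as a hit.

That is one number for one saddle point, and the same saddle point carries others. Take the kinds of energy in turn, beginning from the bare electronic energy. Zero-point vibration comes first, giving a barrier in electronic energy with zero-point energy above the separated molecules at ωB97M-V/def2-TZVP//B3LYP-D3(BJ)/def2-SVP in the gas phase that comes to 13.2 kcal/mol. The enthalpy of activation is the difference in enthalpy between the saddle point and the starting molecules, so it holds vibrational and thermal energy alongside the electronic part. The step has a barrier in enthalpy above the separated molecules at ωB97M-V/def2-TZVP//B3LYP-D3(BJ)/def2-SVP in the gas phase that comes to 12.4 kcal/mol. The next kind is free energy, with a barrier in free energy (harmonic, 1 atm) above the separated molecules at ωB97M-V/def2-TZVP//B3LYP-D3(BJ)/def2-SVP in the gas phase that comes to 23.4 kcal/mol. Treating the low modes after Grimme yields a barrier in free energy (low modes after Grimme, 1 atm) above the separated molecules at ωB97M-V/def2-TZVP//B3LYP-D3(BJ)/def2-SVP in the gas phase that comes to 23.6 kcal/mol. The standard state is the last setting to change. The harmonic treatment then gives a barrier in free energy (harmonic, 1 M) above the separated molecules at ωB97M-V/def2-TZVP//B3LYP-D3(BJ)/def2-SVP in the gas phase that comes to 21.5 kcal/mol, and the Grimme treatment gives a barrier in free energy (low modes after Grimme, 1 M) above the separated molecules at ωB97M-V/def2-TZVP//B3LYP-D3(BJ)/def2-SVP in the gas phase that comes to 21.7 kcal/mol.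

All of those are counted from the separated molecules. The two partners can also form a complex, and that minimum at the reactant end of the path is a starting point of its own. Counted from that complex, the step shows a barrier in electronic energy above the complex of the two partners at ωB97M-V/def2-TZVP//B3LYP-D3(BJ)/def2-SVP in the gas phase that comes to 13.7 kcal/mol. The matching free-energy figure is a barrier in free energy (harmonic, 1 atm) above the complex of the two partners at ωB97M-V/def2-TZVP//B3LYP-D3(BJ)/def2-SVP in the gas phase that comes to 17.9 kcal/mol. How far apart do the two zeros lie? Counted from the complex of the two partners the barrier in electronic energy at B3LYP-D3(BJ)/def2-SVP in the gas phase is 2.5 kcal/mol higher than counted from the separated molecules. One caution: in a basis of this size each partner borrows the other's basis functions once the two are close, which lowers the complex and the transition state by a few kcal/mol against the separated molecules (basis-set superposition).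

Finally, where does the step lead? The path ends with a reaction energy of -55.1 kcal/mol in electronic energy between the minima at the two ends of the path at ωB97M-V/def2-TZVP//B3LYP-D3(BJ)/def2-SVP in the gas phase. The two sides give a reaction energy of -56.8 kcal/mol in electronic energy between the separate, relaxed molecules of the two sides at ωB97M-V/def2-TZVP//B3LYP-D3(BJ)/def2-SVP in the gas phase. The blind forecast of -62.0 kcal/mol for the reaction energy in electronic energy between the separate, relaxed molecules of the two sides at ωB97M-V/def2-TZVP//B3LYP-D3(BJ)/def2-SVP in the gas phase came out 5.2 kcal/mol too low.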